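The formyl member as drawn: `[CH2:2]=[CH:9][CH:4]=[O:1].C1CO[CH:5]=[CH:3]C1>>C1CO[C@@H:5]2[O:1][CH:4]=[CH:9][CH2:2][C@@H:3]2C1`. The trifluoroacetyl member as drawn: `FC(F)(F)[C:4]([CH:9]=[CH2:2])=[O:1].C1CO[CH:5]=[CH:3]C1>>FC(F)(F)[C:4]1=[CH:9][CH2:2][C@H:3]2CCCO[C@H:5]2[O:1]1`. One class holds both reactions shown: taken from left to right as drawn, either one is a hetero-Diels-Alder reaction of a heterodiene with an alkene.

Same in both members: the alkene partner, a six-membered ring with one oxygen in it, its double bond joining C3 and C5, with C5 bonded to the ring oxygen. Same too: the heterodiene chain O1, C4, C9, C2, drawn with double bonds at C4-O1 and C2-C9. Left-hand side of each reaction: these two separate molecules. Right-hand side: one molecule with two fused rings. New on the right-hand side: C2-C3 and O1-C5, which close a six-membered ring of O1, C4, C9, C2, C3 and C5, fused to the old ring along C3-C5. C2-C9, C4-O1 and C3-C5 each drop to a single bond, and C9-C4 rises to a double bond. Every atom pair bonded on the left-hand side stays bonded. The group on C9 is what differs: formyl in the formyl member, trifluoroacetyl in the trifluoroacetyl member. Both contain C4 and O1, so the actual swap is at C4: a hydrogen in the formyl member, a trifluoromethyl group in the trifluoroacetyl member. On both sides of the reaction, that substituent sits directly on C4, an atom whose bonds change. On the right-hand side, C4 is the ring carbon between O1 and C9.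

A difference of 1.0 kcal/mol or less is too close to call; above that, the lower reaction energy is the more negative or less positive one; the reaction energies compared are electronic ones, from the single level B3LYP-D3(BJ)/def2-SVP; the same structures, those optimised in the gas phase, are used in both media; either member's reaction energy is a difference between the separate, relaxed molecules of the two sides: right-hand side less left-hand side.

In the gas phase the formyl member shows a reaction energy of -33.6 kcal/mol, the trifluoroacetyl member one of -37.4 kcal/mol; the two differ by 3.8 kcal/mol, with the trifluoroacetyl member the lower.

Taken in a conductor-like polarizable continuum model of acetonitrile, the reaction energy is -30.7 kcal/mol in the formyl member's case and -35.9 kcal/mol in the trifluoroacetyl member's; the two differ by 5.2 kcal/mol, with the trifluoroacetyl member the lower.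

On paper, the trifluoroacetyl member's reaction forwards and the formyl member's backwards add up to an exchange, whose energy is the trifluoroacetyl member's reaction energy less the formyl member's.

On going from the gas phase to the conductor-like model of acetonitrile the reaction energy of the formyl member shifts by +2.9 kcal/mol, the one of the trifluoroacetyl member by +1.5 kcal/mol; the difference was -3.8 kcal/mol and becomes -5.2 kcal/mol: a change of 1.4 kcal/mol.

In this class, where 112 pairs of 141 reactions are counted, a pair's difference changes by a median of 0.6 kcal/mol, against 2.4 kcal/mol for a reaction energy alone, both as sizes; in eight pairs out of ten the change is 1.3 kcal/mol or less; for the 76 pairs that can be ranked in the gas phase, the ranking in the conductor-like model of acetonitrile is the same in 73, reversed in none and too close to call in 3; this pair was itself counted.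

For one more pair from the class, no correction is applied: the difference in the gas phase is taken over in the conductor-like model of acetonitrile, and eight times out of ten that misses by 1.3 kcal/mol or less; in 73 of the 76 ranked pairs the lower member stays the same; the 0.6 kcal/mol of a difference compares with 2.4 kcal/mol for a reaction energy on its own: at least double; what is measured is the change of medium, not the error of the continuum model.

For this pair the rule is off by 1.4 kcal/mol, a miss outside the 1.3 kcal/mol that covers eight pairs in ten; and the trifluoroacetyl member keeps the lower reaction energy from the gas phase to the conductor-like model of acetonitrile.

How often such an estimate holds was counted on some computed cases of the class; for further cases it may hold less often.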